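I look at two molecules and ask what somebody with no numbers would say. The forecaster thought at once of a cycloaddition in which a three-atom unit closes onto a triple bond. I keep that in mind and read the drawing myself.

The whole change is `CC[C:8](C)=[N+:7]=[N-:3].CO[C:2]#[CH:1]>>CC[C@:8]1(C)[N:7]=[N:3][CH:1]=[C:2]1OC`. To fix the names, partner A is `CC[C:8](C)=[N+:7]=[N-:3]`, which bears N3, N7 and C8, and partner B is `[CH:1]#[C:2]OC`, which bears C1 and C2. In partner A, C8 carries an ethyl and a methyl group and is joined to N7. N7 is joined to N3, the terminal nitrogen. In partner B, C2 carries the methoxy group and C1 carries a hydrogen. C8-C2 forms. N3-C1 forms. So the product `CC[C@:8]1(C)[N:7]=[N:3][CH:1]=[C:2]1OC` holds a ring of five atoms, made of C8, N7, N3, C1 and C2. C8 ends up with four carbon or nitrogen neighbours and no hydrogen.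

Now the forecast, step by step. The forecaster reasoned that the two alkyl groups on C8 should push electron density onto that carbon. It reasoned that C8 would therefore be the attacking end of partner A. The forecaster argued that the methoxy group would feed the triple bond and leave C2 as the carbon that should best take up density. From this it expected C8 to reach for C2 as the main contact. The carbon-carbon distance at the saddle point should then be the shorter of the two, and the nitrogen-carbon distance was expected to be longer.

On the height of the climb the forecaster weighed several things. It thought that the triple bond would have to bend, which should cost something. It judged that an alkyne with a donating group would be a poor match for a dipole that attacks through carbon. Against this, the forecaster argued that the alkyl groups on C8 should make partner A more reactive. It also expected a strong release of energy, since two new sigma bonds would replace a triple bond and a dipole. The forecaster inferred that such a release should place the saddle point near the reactants, with long forming bonds.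

That is the forecast. Now I go to the calculation, geometry before energy.

I start with the shape of the path: the path runs in one stage. The reacting atoms form a ring of five atoms at the saddle point. The carbon-carbon contact comes next. The optimised saddle point has a C8-C2 distance of 2.23 Å at the transition state. On this distance, the forecast of 2.22 Å for C8-C2 was 0.01 Å too short, which counts as a hit. I turn to the other contact and find an N3-C1 distance of 2.45 Å. The forecast of 2.52 Å for N3-C1 was 0.07 Å too long, which counts as a hit.

How far have the bonds come? I need a convention here: bond orders are Wiberg bond orders in the IAO basis and charges are IAO charges, at B3LYP-D3(BJ)/def2-SVP. The computed structure shows a bond order of 0.26 for C8-C2 at the transition state and a bond order of 0.21 for N3-C1. As a mean over both, the two forming bonds have made 23% of their change in bond order on average. Where does the saddle point sit along the path? The blind forecast that the transition state would be early holds: the saddle point is early.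

What does it cost to get there? One statement covers the energies: energies are given in electronic energy at ωB97M-V/def2-TZVP//B3LYP-D3(BJ)/def2-SVP in the gas phase, unless something else is named, and a barrier is counted from the separated molecules. I split the climb into its parts, and the 12.9 kcal/mol of electronic energy to distort partner A, the 9.7 kcal/mol of electronic energy to distort partner B and the electronic interaction energy of -15.7 kcal/mol between them add up to the barrier of 6.9 kcal/mol in electronic energy above the separated molecules at B3LYP-D3(BJ)/def2-SVP in the gas phase. The end of the path comes next, and the calculation finds a reaction energy of -71.0 kcal/mol in electronic energy between the separate, relaxed molecules of the two sides at ωB97M-V/def2-TZVP//B3LYP-D3(BJ)/def2-SVP in the gas phase.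

Last, the climb itself. The saddle point stands as a 9.9 kcal/mol barrier in electronic energy above the separated molecules at ωB97M-V/def2-TZVP//B3LYP-D3(BJ)/def2-SVP in the gas phase. Set against that number, the blind forecast of 15.0 kcal/mol for the barrier in electronic energy above the separated molecules at ωB97M-V/def2-TZVP//B3LYP-D3(BJ)/def2-SVP in the gas phase was 5.1 kcal/mol too high.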